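The bonds that have to break in `O=[C:2]1[CH2:3][C@@H:6](c2cccc(F)c2)[CH2:1]1>>O=[C:2]=[CH2:3].Fc1cccc([CH:6]=[CH2:1])c1` are C3-C6 and C1-C2. C3-C2 rises to a double bond, and C6-C1 rises to a double bond. The reactant has a ring of four carbon atoms: C2 is the carbonyl carbon, C3 and C1 are methylene carbons, and C6 carries the meta-fluorophenyl group. The two bonds that are lost lie opposite each other in this ring and share no atom. The ring therefore comes apart into two pieces of two carbons each: C2 and C3 leave with the oxygen as `C=C=O`, and C6 and C1 leave with the aryl group as `C=Cc1cccc(F)c1`. As drawn, from left to right, this step is a [2+2] cycloreversion of a cyclobutanone to a ketene and an alkene.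

The saddle point of this step and the minima on both sides were optimised at B3LYP-D3(BJ)/def2-SVP. How high does the saddle point stand at that level? What energy separates the reactant from the two products? And what number does each further level give for the same saddle point and the same two sides? Barriers are counted from the reactant at its lowest located minimum; unless something else is named they are given in electronic energy, in the gas phase, at B3LYP-D3(BJ)/def2-SVP. For the saddle point, the calculation finds a 40.6 kcal/mol barrier in electronic energy above the reactant at its lowest located minimum at B3LYP-D3(BJ)/def2-SVP in the gas phase. From reactant to products, the step comes to a 23.7 kcal/mol reaction energy in electronic energy between the separate, relaxed molecules of the two sides at B3LYP-D3(BJ)/def2-SVP in the gas phase.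

Four further levels are single points on these same geometries. They are taken one at a time. The first of them has a 41.5 kcal/mol barrier in electronic energy above the reactant at its lowest located minimum at B3LYP/def2-SVP//B3LYP-D3(BJ)/def2-SVP in the gas phase. For the two sides it has an 18.8 kcal/mol reaction energy in electronic energy between the separate, relaxed molecules of the two sides at B3LYP/def2-SVP//B3LYP-D3(BJ)/def2-SVP in the gas phase. Going from B3LYP-D3(BJ)/def2-SVP to B3LYP/def2-SVP//B3LYP-D3(BJ)/def2-SVP, in electronic energy in the gas phase, moves the barrier, counted from the reactant at its lowest located minimum, by 0.8 kcal/mol, which counts as about the same. The second single point has a 37.3 kcal/mol barrier in electronic energy above the reactant at its lowest located minimum at B3LYP-D3(BJ)/def2-TZVP//B3LYP-D3(BJ)/def2-SVP in the gas phase. Its figure for the two sides is a 17.6 kcal/mol reaction energy in electronic energy between the separate, relaxed molecules of the two sides at B3LYP-D3(BJ)/def2-TZVP//B3LYP-D3(BJ)/def2-SVP in the gas phase. Going from B3LYP-D3(BJ)/def2-SVP to B3LYP-D3(BJ)/def2-TZVP//B3LYP-D3(BJ)/def2-SVP, in electronic energy in the gas phase, lowers the barrier, counted from the reactant at its lowest located minimum, by 3.3 kcal/mol. The third single point has a 52.6 kcal/mol barrier in electronic energy above the reactant at its lowest located minimum at ωB97X-D/def2-SVP//B3LYP-D3(BJ)/def2-SVP in the gas phase. The two sides then stand at a 31.0 kcal/mol reaction energy in electronic energy between the separate, relaxed molecules of the two sides at ωB97X-D/def2-SVP//B3LYP-D3(BJ)/def2-SVP in the gas phase. Going from B3LYP-D3(BJ)/def2-SVP to ωB97X-D/def2-SVP//B3LYP-D3(BJ)/def2-SVP, in electronic energy in the gas phase, raises the barrier, counted from the reactant at its lowest located minimum, by 12.0 kcal/mol. The remaining single point has a 49.7 kcal/mol barrier in electronic energy above the reactant at its lowest located minimum at ωB97M-V/def2-TZVP//B3LYP-D3(BJ)/def2-SVP in the gas phase. For the two sides it has a 24.6 kcal/mol reaction energy in electronic energy between the separate, relaxed molecules of the two sides at ωB97M-V/def2-TZVP//B3LYP-D3(BJ)/def2-SVP in the gas phase. Going from B3LYP-D3(BJ)/def2-SVP to ωB97M-V/def2-TZVP//B3LYP-D3(BJ)/def2-SVP, in electronic energy in the gas phase, raises the barrier, counted from the reactant at its lowest located minimum, by 9.1 kcal/mol.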